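The forecaster pictured two ring hydrogens leaving in a single move from this drawing: `C[C:3]1=[C:7](c2ccoc2)[CH2:8]O[CH2:1]1>>C[c:3]1[c:7](-c2ccoc2)[cH:8]o[cH:1]1.[H][H]`.

As drawn, from left to right, this step is a loss of dihydrogen from a five-membered ring (a 1,4-elimination across the ring).

For someone who makes molecules, the drawing is quick to read. The reactant has a five-membered ring with one oxygen in it. The oxygen joins C1 to C8. C1 carries H1 and a second hydrogen, and C8 carries H8 and a second hydrogen. The double bond of the reactant lies between C3 and C7. C3 bears a methyl group and C7 bears a furan ring. On the right-hand side the five-membered ring has become a furan as well, and a molecule of dihydrogen has left. H8-H1 forms, while H8-C8 and C1-H1 break. C7-C3 drops to a single bond, while C8-C7 and C3-C1 rise to double bonds. Nothing is drawn as changing at the methyl group or at the furan substituent.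

The forecaster reasoned that the electrons of the two breaking bonds would flow into the new hydrogen-hydrogen bond and into the ring. The forecaster argued that both carbon-hydrogen bonds would have to stretch a good way before the new bond paid anything back. It concluded that this stretching should set the price of the step, and it put a figure on the barrier from there. The two hydrogens would be expected to behave alike. The forecaster pictured the two carbon-hydrogen bonds stretched to a shared length at the saddle point. The forecaster judged that the forming bond would be clearly on its way yet still stretched. The transition state should be central, with the ring partly converted.

Now to the optimised structures, starting with the two bonds that have to go. They begin with H8-C8 at 1.11 Å at the reactant end of the path and C1-H1 at 1.11 Å. The calculation then has H8-C8 at 1.50 Å at the transition state. The forecast of 1.45 Å for H8-C8 came out 0.05 Å too short, which counts as a hit. The other breaking bond stands right beside it: H8-C8 at the transition state, 1.50 Å, and C1-H1, 1.52 Å, are about the same.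

The new bond between the two hydrogens comes next. The path ends with H8-H1 at 0.76 Å at the product end of the path. The saddle point shows H8-H1 at 1.06 Å at the transition state. The forecast of 0.95 Å for H8-H1 came out 0.11 Å too short.

Lengths tell part of the story, and bond orders tell the rest. Charges are IAO charges and bond orders are Wiberg bond orders in the IAO basis, at B3LYP-D3(BJ)/def2-SVP. The two breaking bonds stand with H8-C8 with a bond order of 0.47 at the transition state and C1-H1 with a bond order of 0.45. The bond between the hydrogens carries H8-H1 with a bond order of 0.43. What of the ring itself, where the double bond has to move? Its three bonds read C8-C7 with a bond order of 1.21, C3-C1 with a bond order of 1.24 and C7-C3 with a bond order of 1.50.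

Charges give a further view of the two departing hydrogens. They begin with 0.12 e on H8 at the reactant end of the path and 0.12 e on H1. Next come 0.00 e on H8 at the transition state and -0.01 e on H1. The ring carbons that give them up begin with -0.03 e on C8 at the reactant end of the path and -0.03 e on C1. Then come 0.01 e on C8 at the transition state and 0.01 e on C1.

How far has each bond come on its way from reactant to product? H8-C8 stands at 50% of its change in bond order, and C1-H1 stands at 51% of its change in bond order. C1-H1 and H8-C8 are about equally far along at the transition state. For the bond between the hydrogens, H8-H1 stands at 43% of its change in bond order at the transition state. The three forming and breaking bonds have made 48% of their change in bond order on average. On the position of the saddle point, the blind forecast that the transition state would be central holds: the saddle point is central. The path has a single stage, and along the path C1-H1 and H8-C8 change together.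

A chemist planning around this step wants to know what it costs. Energies are given in electronic energy at ωB97X-D/def2-TZVP//B3LYP-D3(BJ)/def2-SVP in the gas phase, unless something else is named, and a barrier is counted from the reactant at its lowest located minimum. The two sides of the drawn equation compare through a reaction energy in electronic energy between the separate, relaxed molecules of the two sides at ωB97X-D/def2-TZVP//B3LYP-D3(BJ)/def2-SVP in the gas phase that comes to 16.6 kcal/mol.

Does the surrounding medium move the climb? Going from the gas phase to the SMD (solvation model based on density) continuum model of acetonitrile at B3LYP-D3(BJ)/def2-SVP, in electronic energy, moves the barrier, counted from the reactant at its lowest located minimum, by 0.1 kcal/mol, which counts as about the same. Going from the gas phase to the SMD (solvation model based on density) continuum model of toluene at B3LYP-D3(BJ)/def2-SVP, in electronic energy, moves the barrier, counted from the reactant at its lowest located minimum, by 0.4 kcal/mol, which counts as about the same.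

The climb itself remains. On the geometries optimised at B3LYP-D3(BJ)/def2-SVP, the saddle point's and those of the minima on both sides, the barrier in electronic energy above the reactant at its lowest located minimum in the gas phase comes to 51.3 kcal/mol at B3LYP-D3(BJ)/def2-SVP, 56.1 kcal/mol at M06-2X/def2-TZVP, 56.0 kcal/mol at ωB97X-D/6-311+G(d,p), 54.7 kcal/mol at ωB97X-D/def2-SVP and 55.8 kcal/mol at ωB97X-D/def2-TZVP. The blind forecast of 52.0 kcal/mol for the barrier in electronic energy above the reactant at its lowest located minimum at ωB97X-D/def2-TZVP//B3LYP-D3(BJ)/def2-SVP in the gas phase came out 3.8 kcal/mol too low.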